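When someone quotes "the barrier" of a step, which number do they mean, given that one saddle point can be quoted in several ways?

Several numbers are correct, so let us take a real case and begin with the drawing. Here is the reaction: `C[N-:7][N+:4]#[C:2]c1cccc(C(F)(F)F)c1.COC(=O)[C:9]#[N:5]>>COC(=O)[c:9]1[n:7](C)[n:4][c:2](-c2cccc(C(F)(F)F)c2)[n:5]1`. On the left, N7 carries a methyl group and a formal negative charge. It is bonded to N4, which carries a formal positive charge and a triple bond to C2. C2 bears a benzene ring, and that ring has a trifluoromethyl group on it. In the second molecule, C9 bears the ester group and a triple bond to N5. Two bonds form, C2-N5 and N7-C9. The product is drawn with a five-membered ring.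

As drawn, from left to right, this step is a 1,3-dipolar cycloaddition of a nitrile imine to a cyano group.

So what is open? How high is the saddle point above its starting structure? How far does that figure move when the kind of energy changes, when the method changes, and when a surrounding medium enters?

We need a reference point to begin with. Unless something else is named, barriers are counted from the complex of the two partners and given in electronic energy, in the gas phase, at ωB97M-V/def2-TZVP//B3LYP-D3(BJ)/def2-SVP. This step has a 9.8 kcal/mol barrier above the complex of the two partners, in electronic energy at ωB97M-V/def2-TZVP//B3LYP-D3(BJ)/def2-SVP in the gas phase.

Now we go through the kinds of energy, one at a time, on this same saddle point. The first correction brings a 9.7 kcal/mol barrier above the complex of the two partners, in electronic energy with zero-point energy at ωB97M-V/def2-TZVP//B3LYP-D3(BJ)/def2-SVP in the gas phase. The next quantity is the heat taken up at constant pressure in passing from the starting structure to the saddle point. In that kind of energy the step has an 8.8 kcal/mol barrier above the complex of the two partners, in enthalpy at ωB97M-V/def2-TZVP//B3LYP-D3(BJ)/def2-SVP in the gas phase. Free energy is the next stop, where the calculation has an 11.5 kcal/mol barrier above the complex of the two partners, in free energy (harmonic, 1 atm) at ωB97M-V/def2-TZVP//B3LYP-D3(BJ)/def2-SVP in the gas phase. Another treatment of the low modes leaves us with a 10.8 kcal/mol barrier above the complex of the two partners, in free energy (low modes after Grimme, 1 atm) at ωB97M-V/def2-TZVP//B3LYP-D3(BJ)/def2-SVP in the gas phase. The standard state is the last switch. On the harmonic side, the new standard state brings an 11.5 kcal/mol barrier above the complex of the two partners, in free energy (harmonic, 1 M) at ωB97M-V/def2-TZVP//B3LYP-D3(BJ)/def2-SVP in the gas phase. On the low-mode side, it brings a 10.8 kcal/mol barrier above the complex of the two partners, in free energy (low modes after Grimme, 1 M) at ωB97M-V/def2-TZVP//B3LYP-D3(BJ)/def2-SVP in the gas phase.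

Next comes the method. Level after level on the same structures (the saddle point and the minima on both sides, from B3LYP-D3(BJ)/def2-SVP), the barrier in electronic energy above the complex of the two partners in the gas phase reads 8.6 kcal/mol at B3LYP-D3(BJ)/def2-SVP, 9.9 kcal/mol at M06-2X/6-31G(d), 10.8 kcal/mol at ωB97X-D/6-311+G(d,p) and 9.8 kcal/mol at ωB97M-V/def2-TZVP. How far do two of the others stand from the method that produced the geometries? With B3LYP-D3(BJ)/def2-SVP as the reference, M06-2X/6-31G(d)//B3LYP-D3(BJ)/def2-SVP gives a barrier, counted from the complex of the two partners, that is 1.3 kcal/mol higher, in electronic energy in the gas phase. With B3LYP-D3(BJ)/def2-SVP as the reference, ωB97X-D/6-311+G(d,p)//B3LYP-D3(BJ)/def2-SVP gives a barrier, counted from the complex of the two partners, that is 2.2 kcal/mol higher, in electronic energy in the gas phase.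

Last comes a surrounding medium, with one solvent in two models. The barrier, counted from the complex of the two partners, moves by 0.8 kcal/mol on the way from the gas phase into a conductor-like polarizable continuum model of acetonitrile, at B3LYP-D3(BJ)/def2-SVP, in electronic energy: the two values count as about the same. In the second model, the barrier, counted from the complex of the two partners, moves by 0.7 kcal/mol on the way from the gas phase into the SMD (solvation model based on density) continuum model of acetonitrile, at B3LYP-D3(BJ)/def2-SVP, in electronic energy: the two values count as about the same. The other solvent also appears in two models. The barrier, counted from the complex of the two partners, moves by 0.4 kcal/mol on the way from the gas phase into a conductor-like polarizable continuum model of toluene, at B3LYP-D3(BJ)/def2-SVP, in electronic energy: the two values count as about the same. With its second model, the barrier, counted from the complex of the two partners, moves by 0.0 kcal/mol on the way from the gas phase into the SMD (solvation model based on density) continuum model of toluene, at B3LYP-D3(BJ)/def2-SVP, in electronic energy: the two values count as about the same.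

And where does the step lead? The path has a reaction energy that comes to -84.1 kcal/mol between the minima at the two ends of the path, in electronic energy at B3LYP-D3(BJ)/def2-SVP in the gas phase. The step ends with a reaction energy that comes to -89.1 kcal/mol between the minima at the two ends of the path, in electronic energy at ωB97M-V/def2-TZVP//B3LYP-D3(BJ)/def2-SVP in the gas phase.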